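`COC(=O)[N-:9]/[N+:3](C)=[N:5]/C.C1C[CH:6]=[CH:4]O1>>COC(=O)[N:9]1[N:3](C)[N:5](C)[C@H:4]2OCC[C@@H:6]12`

`C/[N:5]=[N+:3](\C)[N-:9]C1CC1.C1C[CH:6]=[CH:4]O1>>C[N:5]1[N:3](C)[N:9](C2CC2)[C@@H:6]2CCO[C@H:4]12`

Read from left to right, both reactions drawn here are of one class: each is a 1,3-dipolar cycloaddition of an azimine to an alkene.

The methoxycarbonyl member and the cyclopropyl member share one alkene, `[CH:6]1=[CH:4]OCC1`: a five-membered ring of one oxygen and four carbons, with its double bond between C4, which carries the ring oxygen, and C6, which carries a ring methylene. They also share the frame of the azimine, a chain of three nitrogens, N5, N3 and N9, with a methyl group on N5 and another on N3. N3 bears the formal positive charge, N9 the formal negative charge, and N5-N3 is drawn as a double bond. In both reactions two bonds form, N5-C4 and N9-C6, and no bond is drawn as breaking. N5-N3 drops to a single bond, and C4-C6 drops to a single bond. The one group that is changed stands on N9: a methoxycarbonyl group, attached through its carbonyl carbon, in the methoxycarbonyl member, and a cyclopropyl group, a three-membered carbon ring attached through one of its carbons, in the cyclopropyl member. N9 takes on a new bond, and the changed group stands directly on this reacting atom. Each product is bicyclic: a saturated five-membered ring of N9, N3, N5, C4 and C6 shares the bond C4-C6 with the oxygen ring, and the varied group remains on N9.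

No lower barrier is named where the two lie within 1.0 kcal/mol; every barrier below is computed at B3LYP-D3(BJ)/def2-SVP in the gas phase; the geometries come from B3LYP-D3(BJ)/def2-SVP for both kinds of energy, the harmonic frequencies from the same level; the two barriers have the same kind of zero: the separated molecules; zero-point-corrected means that the zero-point energy of the harmonic vibrations is added to the electronic energy.

The methoxycarbonyl member comes to a barrier of 4.0 kcal/mol in electronic energy, the cyclopropyl member to one of 12.6 kcal/mol; between the two lies a gap of 8.6 kcal/mol, the methoxycarbonyl member being the lower.

In the zero-point-corrected energy the barrier is 5.5 kcal/mol for the methoxycarbonyl member and 13.8 kcal/mol for the cyclopropyl member: the two lie 8.3 kcal/mol apart, and the methoxycarbonyl member has the lower barrier.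

With the change of the kind of energy the methoxycarbonyl member's barrier moves by +1.5 kcal/mol and the cyclopropyl member's by +1.2 kcal/mol; the gap, the cyclopropyl member's barrier less the methoxycarbonyl member's, goes from +8.6 kcal/mol to +8.3 kcal/mol: a move of 0.3 kcal/mol.

With 189 pairs of 162 reactions of this class counted, the median size of a barrier's move is 1.7 kcal/mol, that of a gap's move 0.2 kcal/mol; 0.4 kcal/mol or less is the move of eight gaps in ten; among the 117 pairs with a called gap in electronic energy the order is the same in the zero-point-corrected energy for 112, the other way round for none and too close to call for 5; this pair is among those counted.

With a further pair of the class in view, the gap in electronic energy carries over to the zero-point-corrected energy as it is, within 0.4 kcal/mol in eight cases of ten; a single barrier is another matter: its median move, 1.7 kcal/mol, is at least twice the gap's, 0.2 kcal/mol; what is counted is what the change of the kind of energy does to a pair's gap, not the error of the harmonic treatment.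

Here the gap moves by 0.3 kcal/mol, which is within the allowance of 0.4 kcal/mol; the methoxycarbonyl member has the lower barrier in electronic energy and in the zero-point-corrected energy alike: the order holds.

How often such an estimate holds was counted on some computed cases of the class; for further cases it may hold less often.

Each member's transition state is the endo one; the exo paths are not compared here. Outside that comparison, on the same geometries, the more reliable ωB97M-V/def2-TZVP gives electronic barriers of 13.4 kcal/mol for the methoxycarbonyl member and 18.8 kcal/mol for the cyclopropyl member.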